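I start with what is drawn. The diene is `[CH2:5]=[CH:9]/[CH:7]=[CH:2]/C`, four conjugated carbons, with a methyl group on C2 and a bare methylene end at C5. Its partner is `O=C1[CH:3]=[CH:8]C(=O)N1C1CC1`, a five-membered imide ring. The ring alkene is C3 and C8, and each of these two carbons sits next to a carbonyl group. The nitrogen carries a cyclopropyl ring.

Now the bonds. C5-C3 forms and C2-C8 forms. C9-C7 rises to a double bond. C5-C9 drops to a single bond, C7-C2 drops to a single bond, and C3-C8 drops to a single bond. The reacting atoms form a ring of six atoms at the saddle point, and the approach is endo. I write the product as `C[C@@H]1C=CC[C@@H]2C(=O)N(C3CC3)C(=O)[C@H]12`.

What would one expect without a calculation? The forecaster reasoned that the two carbonyl groups should pull electron density out of the alkene. It thought the methyl group would act as a weak donor that could also get in the way at its own end of the diene. The forecaster argued that the diene would have to turn into its reactive shape and that both partners would give up conjugation. For the reaction energy, the forecaster reasoned that trading two pi bonds for two sigma bonds should release much energy, and it thought that lost conjugation would take some of that back.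

I need a convention now: the level is ωB97M-V/def2-TZVP//B3LYP-D3(BJ)/def2-SVP in the gas phase and the energies are given in electronic energy, unless something else is named; a barrier is counted from the separated molecules. The saddle point then stands at a barrier of 10.4 kcal/mol in electronic energy above the separated molecules at ωB97M-V/def2-TZVP//B3LYP-D3(BJ)/def2-SVP in the gas phase. On the height of the climb, the blind forecast of 14.0 kcal/mol for the barrier in electronic energy above the separated molecules at ωB97M-V/def2-TZVP//B3LYP-D3(BJ)/def2-SVP in the gas phase came out 3.6 kcal/mol too high. Across the whole step I find a reaction energy in electronic energy between the separate, relaxed molecules of the two sides at ωB97M-V/def2-TZVP//B3LYP-D3(BJ)/def2-SVP in the gas phase that comes to -48.4 kcal/mol. The blind forecast of -41.0 kcal/mol for the reaction energy in electronic energy between the separate, relaxed molecules of the two sides at ωB97M-V/def2-TZVP//B3LYP-D3(BJ)/def2-SVP in the gas phase came out 7.4 kcal/mol too high.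

That was one number for the barrier. I go through the kinds of energy. With vibrations at rest included, I get a barrier of 12.2 kcal/mol in electronic energy with zero-point energy above the separated molecules at ωB97M-V/def2-TZVP//B3LYP-D3(BJ)/def2-SVP in the gas phase. The next kind yields a barrier of 11.4 kcal/mol in enthalpy above the separated molecules at ωB97M-V/def2-TZVP//B3LYP-D3(BJ)/def2-SVP in the gas phase. Then comes a barrier of 25.8 kcal/mol in free energy (harmonic, 1 atm) above the separated molecules at ωB97M-V/def2-TZVP//B3LYP-D3(BJ)/def2-SVP in the gas phase. I change the treatment of the soft vibrations and obtain a barrier of 26.4 kcal/mol in free energy (low modes after Grimme, 1 atm) above the separated molecules at ωB97M-V/def2-TZVP//B3LYP-D3(BJ)/def2-SVP in the gas phase. The standard state of a free energy for dissolved species fixes every species at a concentration of one mole per litre in place of a gas at one atmosphere. With that state the same saddle point has a barrier of 24.5 kcal/mol in free energy (low modes after Grimme, 1 M) above the separated molecules at ωB97M-V/def2-TZVP//B3LYP-D3(BJ)/def2-SVP in the gas phase.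

Last, I move the starting point. The two partners form a complex, and from there the calculation has a barrier of 14.1 kcal/mol in electronic energy above the complex of the two partners at ωB97M-V/def2-TZVP//B3LYP-D3(BJ)/def2-SVP in the gas phase.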